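One reactant is `[CH:6]#[N+:3][CH2-:1]`. Its three-atom chain runs from a methylene end, C1, through the nitrogen N3 to C6, a carbon that bears one hydrogen. N3 carries the formal positive charge and C1 the formal negative one. These three atoms bear hydrogens and no other substituent.

The other reactant is `C[C:5]#[C:4]c1cccc([N+](=O)[O-])c1`. Its triple bond joins C5 and C4. C5 bears a methyl group. C4 bears a benzene ring, and on that ring a nitro group stands meta to the alkyne. The two ends of the triple bond are different, and the two ends of the chain are different as well, so the reactants can meet in two orientations.

Which bonds does each orientation make? Path 1 is `[CH:6]#[N+:3][CH2-:1].C[C:5]#[C:4]c1cccc([N+](=O)[O-])c1>>C[C:5]1=[C:4](c2cccc([N+](=O)[O-])c2)[CH2:1][N:3]=[CH:6]1`. Here C6-C5 forms and C1-C4 forms. In this product the methylene carbon C1 sits between N3 and the aryl-bearing C4, and C6 is bound to the methyl-bearing C5. Path 2 is `[CH:6]#[N+:3][CH2-:1].C[C:5]#[C:4]c1cccc([N+](=O)[O-])c1>>C[C:5]1=[C:4](c2cccc([N+](=O)[O-])c2)[CH:6]=[N:3][CH2:1]1`. Here C6-C4 forms and C1-C5 forms. In this product C1 sits between N3 and the methyl-bearing C5, and C6 is bound to the aryl-bearing C4. Each product has a five-membered ring, the alkyne carbons end up joined by a ring double bond, and N3-C6 drops from a triple to a double bond.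

Which orientation would the structures recommend? The forecaster pictured C1 as the nucleophilic end of the chain, probably mistakenly, since in a simple nitrile ylide like this one that end is usually the nitrile carbon, C6. From its premise it reasoned that C1 would seek the more electrophilic alkyne carbon. The forecaster argued that C5 would be that carbon because charge arriving on C4 would spread into the nitrophenyl ring. It thought that the methyl group would also let C1 approach more easily than the aryl ring would. The forecaster expected that path 2 would have the lower barrier. It judged that the meta position of the nitro group would limit the gap.

Barriers are counted from the separated molecules; unless something else is named they are given in electronic energy, in the gas phase, at ωB97M-V/def2-TZVP//B3LYP-D3(BJ)/def2-SVP. The blind forecast that path 2 would have the lower barrier does not hold: the barrier in electronic energy above the separated molecules at ωB97M-V/def2-TZVP//B3LYP-D3(BJ)/def2-SVP in the gas phase on path 1, 9.7 kcal/mol, is lower than that on path 2, 10.9 kcal/mol. On the size of the gap, the blind forecast of 2.5 kcal/mol for the gap by which path 2 would lie below the other, both barriers taken in electronic energy above the separated molecules at ωB97M-V/def2-TZVP//B3LYP-D3(BJ)/def2-SVP in the gas phase, came out 3.7 kcal/mol too large.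

How do the two paths stand once their barriers are set side by side? Path 1 is favoured over path 2, of the paths computed, and the barrier in electronic energy above the separated molecules at ωB97M-V/def2-TZVP//B3LYP-D3(BJ)/def2-SVP in the gas phase of path 1 lies 1.2 kcal/mol below that of path 2.

What about the far end of each path? The two products contain the same atoms and the same groups, arranged around the ring in two different ways. The reaction energy in electronic energy between the separate, relaxed molecules of the two sides at ωB97M-V/def2-TZVP//B3LYP-D3(BJ)/def2-SVP in the gas phase on path 2, -93.5 kcal/mol, and that on path 1, -93.0 kcal/mol, are about the same.

Next come the two transition states themselves. The bond orders are of Wiberg's kind, in the IAO basis and the charges are IAO charges, at B3LYP-D3(BJ)/def2-SVP. The transition state is early in both paths, and the two paths are about the same in the mean share of their change in bond order that the two forming bonds have made, the charge on C6, the charge on C1 and the synchronicity, all at the transition state.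

That leaves the alkyne carbons, which meet different ends of the chain on the two paths. On path 1 the aryl-bearing C4 is bound to C1 in the product, and the methyl-bearing C5 to C6. The transition state of this path shows C4 with a charge of -0.11 e at the transition state of path 1 and C5 with a charge of -0.02 e. On path 2 the pairing is the other way round, with C4 bound to C6 and C5 bound to C1 in the product. Its transition state shows C4 with a charge of -0.08 e at the transition state of path 2 and C5 with a charge of -0.05 e.

How does the comparison of the barriers look at the level of the geometries? The barrier in electronic energy above the separated molecules at B3LYP-D3(BJ)/def2-SVP in the gas phase on path 1, 6.9 kcal/mol, is lower than that on path 2, 8.5 kcal/mol.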